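On seeing the structures, the forecaster thought of a ring closure in which both new bonds would be made in the same step. The drawn reaction is `C/[N+:3]([CH2-:2])=[CH:7]/C#N.COC[C:6]#[CH:5]>>COC[C:6]1=[CH:5][CH2:2][N:3](C)[C@@H:7]1C#N`. In it C2 is a methylene carbon with a formal negative charge, N3 is a positively charged nitrogen that also bears a methyl group, and C7 carries the cyano group. In the other molecule C5 is the terminal carbon of the triple bond and C6 bears the methoxymethyl group. The bonds C2-C5 and C7-C6 form, and the product holds a five-membered ring.

The forecaster reasoned that the methylene end would be the more nucleophilic terminus, and it reasoned that the cyano group would pull charge out of the other terminus. The forecaster judged the alkyne to be an unactivated partner. The methylene end was expected to engage the terminal alkyne carbon more closely, while the cyano-bearing end was expected to keep a greater distance from the substituted carbon. For the barrier, the forecaster argued that a dipole stabilised by its cyano group should need more energy than a highly reactive one. The forecaster assumed that the change of a triple bond and a charged fragment into two new single bonds would release much energy, so the barrier should stay moderate. From that release the forecaster inferred that the saddle point would look like the starting molecules, with both new bonds expected to be long still.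

Now the calculation, and names for the two molecules: partner A is `[CH2-:2]/[N+:3](C)=[CH:7]\C#N`, which bears C2, N3 and C7, and partner B is `[CH:5]#[C:6]COC`, which bears C5 and C6. The geometry of the saddle point comes next, taken bond by bond. The optimised structure has C2-C5 at 2.32 Å at the transition state. On this distance, the forecast of 2.25 Å for C2-C5 came out 0.07 Å too short, which counts as a hit. At the cyano-bearing end the same structure shows C7-C6 at 2.57 Å. The forecast of 2.50 Å for C7-C6 came out 0.07 Å too short, which counts as a hit. For scale, the ring once closed has C7-C6 at 1.52 Å at the product end of the path and C2-C5 at 1.50 Å.

Distances alone leave open how much bonding is present, and for that a convention is needed: the charges are IAO charges and the bond orders are of Wiberg's kind, in the IAO basis, at B3LYP-D3(BJ)/def2-SVP. By this count the saddle point has C2-C5 with a bond order of 0.27 at the transition state and C7-C6 with a bond order of 0.18. The bonds already present in the two molecules can be asked about as well: the analysis finds C6-C5 with a bond order of 2.60 and C2-N3 with a bond order of 1.39. Set against the whole change that each new bond undergoes, on average the two forming bonds stand at 21% of their change in bond order. As to where on the path the saddle point lies, the blind forecast that the transition state would be early holds: this is an early transition state. Charge moves between the molecules too: partner A has given up 0.08 e of charge at the transition state.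

The energies remain, and they need their convention stated once: unless something else is named, an energy here is an electronic energy at B3LYP-D3(BJ)/def2-TZVP on geometries from B3LYP-D3(BJ)/def2-SVP in the gas phase, and a barrier is counted from the complex of the two partners. A split of the energy at the saddle point into the cost of deforming each molecule and the return from their contact is available: the 7.0 kcal/mol of electronic energy to distort partner A, the 6.5 kcal/mol of electronic energy to distort partner B and the electronic interaction energy of -14.7 kcal/mol between them add up to the barrier of -1.2 kcal/mol in electronic energy above the separated molecules at B3LYP-D3(BJ)/def2-SVP in the gas phase. Across the whole path the ring closure comes with a reaction energy in electronic energy between the minima at the two ends of the path at B3LYP-D3(BJ)/def2-TZVP//B3LYP-D3(BJ)/def2-SVP in the gas phase that comes to -61.5 kcal/mol. The climb itself is found as a barrier in electronic energy above the complex of the two partners at B3LYP-D3(BJ)/def2-TZVP//B3LYP-D3(BJ)/def2-SVP in the gas phase that comes to 6.7 kcal/mol. Against this value, the blind forecast of 14.0 kcal/mol for the barrier in electronic energy above the complex of the two partners at B3LYP-D3(BJ)/def2-TZVP//B3LYP-D3(BJ)/def2-SVP in the gas phase came out 7.3 kcal/mol too high.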